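For the step `c1ccc([C@@H:3]2[CH:2]=[C:7](c3ccco3)[CH2:6][N:9]=[N:5]2)cc1>>c1ccc(/[CH:3]=[CH:2]/[C:7](c2ccco2)=[CH2:6])cc1.[N:9]#[N:5]`, how high is the barrier, and what do the two breaking bonds look like at the saddle point?

The forecaster thought that the substituents should decide how the ring comes apart. As drawn, from left to right, this step is a retro-Diels-Alder loss of dinitrogen from a 3,6-dihydropyridazine to a diene. The ring runs C3, C2, C7, C6, N9, N5 and back to C3, with a double bond between C2 and C7 and another between N5 and N9. C3 carries the phenyl group and is bonded to N5. C6 is a methylene end bonded to N9, and its neighbour C7 carries the furyl group. C6-N9 and C3-N5 break. C6-C7 and C2-C3 each rise to a double bond, C7-C2 drops to a single bond, and N5-N9 rises to a triple bond. The product side holds a chain from C3 through C2 and C7 to C6, still bearing the phenyl group on C3 and the furyl group on C7, and dinitrogen leaves as a separate molecule. No new bond between heavy atoms forms in this step.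

The forecaster reasoned that a radical or partial charge developing on C3 would spread into the phenyl ring as C3-N5 stretches. It argued that C6 would get only indirect help through the allylic system. The forecaster concluded that C3-N5 should be clearly longer than C6-N9 at the saddle point. The forecaster judged that losing dinitrogen and gaining an extended conjugated diene would supply a strong driving force. That force should place the saddle point early along the coordinate. The forecaster pictured the nitrogen-nitrogen bond there as only partly contracted. It reasoned that cleaving two carbon-nitrogen bonds would still cost real energy, and that the help at C3 would lower that cost only somewhat.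

The geometry comes next, beginning at the methylene end. The calculation takes this bond from C6-N9 at 1.50 Å at the reactant end of the path to C6-N9 at 1.66 Å at the transition state. The forecast of 1.92 Å for C6-N9 was 0.26 Å too long. On the phenyl side the stretch runs from C3-N5 at 1.52 Å at the reactant end of the path to C3-N5 at 1.95 Å at the transition state. The forecast of 2.20 Å for C3-N5 was 0.25 Å too long.

The bonds need a common measure: by bond order is meant the Wiberg bond order in the IAO basis, by charge the IAO charge, at B3LYP-D3(BJ)/def2-SVP. The two breaking bonds stand at a C6-N9 bond order of 0.73 at the transition state and a C3-N5 bond order of 0.51. Along the carbon chain the computed structure has a C6-C7 bond order of 1.15 and a C2-C3 bond order of 1.27, and the link between them shows a C7-C2 bond order of 1.52. Between the two nitrogens stands an N5-N9 bond order of 2.30. C6-N9 has covered 23% of the way to its product bond order, and C3-N5 has covered 45% of the way to its product bond order. On average the two breaking bonds stand at 34% of their change in bond order. Along the path the bonds change in one stage. The blind forecast that the transition state would be early holds: the saddle point is early.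

Now the energy of the step. Barriers are counted from the reactant at its lowest located minimum; unless something else is named they are given in electronic energy, in the gas phase, at B3LYP-D3(BJ)/def2-TZVP//B3LYP-D3(BJ)/def2-SVP. Between the two sides the calculation has a -39.2 kcal/mol reaction energy in electronic energy between the separate, relaxed molecules of the two sides at B3LYP-D3(BJ)/def2-TZVP//B3LYP-D3(BJ)/def2-SVP in the gas phase. Going from the gas phase to the SMD (solvation model based on density) continuum model of acetonitrile at B3LYP-D3(BJ)/def2-SVP, in electronic energy, raises the barrier, counted from the reactant at its lowest located minimum, by 1.7 kcal/mol. For the other solvent, going from the gas phase to the SMD (solvation model based on density) continuum model of toluene at B3LYP-D3(BJ)/def2-SVP, in electronic energy, raises the barrier, counted from the reactant at its lowest located minimum, by 1.1 kcal/mol. With the saddle point and the minima on both sides kept as optimised at B3LYP-D3(BJ)/def2-SVP, the barrier in electronic energy above the reactant at its lowest located minimum in the gas phase comes to 6.4 kcal/mol at B3LYP-D3(BJ)/def2-SVP, 10.2 kcal/mol at PBE0-D3(BJ)/def2-SVP, 11.1 kcal/mol at ωB97X-D/6-311+G(d,p), 12.5 kcal/mol at ωB97X-D/def2-SVP and 5.0 kcal/mol at B3LYP-D3(BJ)/def2-TZVP. The blind forecast of 31.0 kcal/mol for the barrier in electronic energy above the reactant at its lowest located minimum at B3LYP-D3(BJ)/def2-TZVP//B3LYP-D3(BJ)/def2-SVP in the gas phase was 26.0 kcal/mol too high.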